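`Cl[C:5]([CH:9]=[CH2:4])=[CH2:2].COC(=O)[C:3](Cl)=[CH2:6]`

I start with the bonds. C4-C3 forms, and C2-C6 forms. Inside the diene, C4-C9 drops to a single bond, C5-C2 drops to a single bond, and C9-C5 rises to a double bond. In the other molecule, C3-C6 drops to a single bond.

Now the molecules. The diene is `Cl[C:5]([CH:9]=[CH2:4])=[CH2:2]`, with chlorine on C5. Its partner is `COC(=O)[C:3](Cl)=[CH2:6]`, where C3 carries both a chlorine and the ester group. The product is `COC(=O)[C@:3]1(Cl)[CH2:4][CH:9]=[C:5](Cl)[CH2:2][CH2:6]1`, a six-membered carbocycle. At the transition state the reacting atoms form a ring of six atoms, the diene is s-cis, and the approach is exo.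

I have one saddle point. How high is it? And which number do I mean when I say that? I fix a convention: what follows is electronic energy at ωB97M-V/def2-TZVP on geometries from B3LYP-D3(BJ)/def2-SVP in the gas phase wherever nothing else is named, with each barrier counted from the separated molecules.

For the bare climb, the calculation finds a 17.6 kcal/mol barrier in electronic energy above the separated molecules at ωB97M-V/def2-TZVP//B3LYP-D3(BJ)/def2-SVP in the gas phase.

Next I change the kind of energy, one step at a time. Zero-point energy comes in, and I get a 19.0 kcal/mol barrier in electronic energy with zero-point energy above the separated molecules at ωB97M-V/def2-TZVP//B3LYP-D3(BJ)/def2-SVP in the gas phase. Then the enthalpy, which comes out as an 18.6 kcal/mol barrier in enthalpy above the separated molecules at ωB97M-V/def2-TZVP//B3LYP-D3(BJ)/def2-SVP in the gas phase. Then the free energy, and here the computed value is a 32.1 kcal/mol barrier in free energy (harmonic, 1 atm) above the separated molecules at ωB97M-V/def2-TZVP//B3LYP-D3(BJ)/def2-SVP in the gas phase. As for the step from the bare energy, going from electronic energy to free energy (harmonic, 1 atm) at B3LYP-D3(BJ)/def2-SVP in the gas phase raises the barrier, counted from the separated molecules, by 14.5 kcal/mol.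

What about the softest vibrations? In the treatment after Grimme, each vibration's entropy lies between that of a harmonic oscillator and that of a free rotor, leaning toward the rotor as the vibration gets softer, while zero-point energy and enthalpy stay harmonic. With it, the same saddle point stands at a 32.8 kcal/mol barrier in free energy (low modes after Grimme, 1 atm) above the separated molecules at ωB97M-V/def2-TZVP//B3LYP-D3(BJ)/def2-SVP in the gas phase.

The standard state is still open. I switch it and obtain a 30.9 kcal/mol barrier in free energy (low modes after Grimme, 1 M) above the separated molecules at ωB97M-V/def2-TZVP//B3LYP-D3(BJ)/def2-SVP in the gas phase.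

Now I keep the geometries and change the level. Side by side, on the geometries optimised at B3LYP-D3(BJ)/def2-SVP, the saddle point's and those of the minima on both sides, the barrier in electronic energy above the separated molecules in the gas phase comes to 10.2 kcal/mol at B3LYP-D3(BJ)/def2-SVP, 9.9 kcal/mol at B3LYP-D3(BJ)/6-31G(d), 15.0 kcal/mol at ωB97X-D/def2-SVP and 17.6 kcal/mol at ωB97M-V/def2-TZVP. Measured against the geometry's own level, set against B3LYP-D3(BJ)/def2-SVP, B3LYP-D3(BJ)/6-31G(d)//B3LYP-D3(BJ)/def2-SVP moves the barrier, counted from the separated molecules, by 0.4 kcal/mol, which counts as about the same, both in electronic energy in the gas phase. For the other functional in that basis, set against B3LYP-D3(BJ)/def2-SVP, ωB97X-D/def2-SVP//B3LYP-D3(BJ)/def2-SVP raises the barrier, counted from the separated molecules, by 4.7 kcal/mol, both in electronic energy in the gas phase.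

The medium is what remains. I take toluene to begin with: going from the gas phase to a conductor-like polarizable continuum model of toluene at B3LYP-D3(BJ)/def2-SVP, in electronic energy, moves the barrier, counted from the separated molecules, by 0.0 kcal/mol, which counts as about the same. With the other model, going from the gas phase to the SMD (solvation model based on density) continuum model of toluene at B3LYP-D3(BJ)/def2-SVP, in electronic energy, moves the barrier, counted from the separated molecules, by 0.5 kcal/mol, which counts as about the same. Then acetonitrile: going from the gas phase to a conductor-like polarizable continuum model of acetonitrile at B3LYP-D3(BJ)/def2-SVP, in electronic energy, moves the barrier, counted from the separated molecules, by 0.1 kcal/mol, which counts as about the same. And finally, going from the gas phase to the SMD (solvation model based on density) continuum model of acetonitrile at B3LYP-D3(BJ)/def2-SVP, in electronic energy, moves the barrier, counted from the separated molecules, by 0.9 kcal/mol, which counts as about the same.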